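The bonds to be made and broken are read from the reaction `Fc1ccccc1[C:4]#[N+:7][O-:8].CS[CH:9]=[CH2:6]>>CS[C@@H:9]1[C:4](c2ccccc2F)=[N:7][O:8][CH2:6]1`. Two new bonds are needed, C4-C9 and O8-C6. No bond breaks outright: C4-N7 drops to a double bond and C9-C6 drops to a single bond. In `[O-:8][N+:7]#[C:4]c1ccccc1F`, a nitrile oxide, the atoms C4, N7 and O8 form a chain. C4 carries the fluorophenyl ring and is triply bonded to N7, which bears a formal positive charge; N7 is singly bonded to O8, which bears a formal negative charge. The fluorine stands on the ring carbon next to the one bonded to C4. In `[CH2:6]=[CH:9]SC`, a vinyl sulfide, C9 and C6 are joined by a double bond; C9 bears the methylthio group and one hydrogen, and C6 is a methylene end. Each end of the chain takes one carbon of that double bond, and two pairings can be drawn. The reaction as drawn joins C4 to the sulfur-bearing C9 and O8 to the methylene end C6. The product `CS[C@H:9]1[CH2:6][O:8][N:7]=[C:4]1c1ccccc1F` contains a ring of five atoms, in the order C4, N7, O8, C6, C9. In it the formal charges on N7 and O8 are gone, and C9 has become a stereocentre. Both new bonds belong to the same step, and at the saddle point the reacting atoms form a ring of five atoms. What remains to ask is how high this saddle point stands. No structure was relaxed in a solvent: each number there rests on single points at the gas-phase geometries and is set against the gas phase; energies are electronic, at B3LYP-D3(BJ)/def2-SVP, the barrier counted from the complex of the two partners; 0.5 kcal/mol or less counts as about the same. For this cycloaddition the calculation gives a barrier of 20.4 kcal/mol in the gas phase. The saddle point in question is the one at which C4 meets C9 and O8 meets C6. Acetonitrile leaves the barrier unchanged to the tenth of a kcal/mol in the conductor-like model and lowers it by 0.2 kcal/mol in SMD: both count as about the same as in the gas phase. The carbon-fluorine bond is drawn the same in reactant and product. Toluene leaves the barrier unchanged to the tenth of a kcal/mol in the conductor-like model and raises it by 0.1 kcal/mol in SMD: both count as about the same as in the gas phase. The methylthio group stays on C9 as drawn. Between the two solvents in the conductor-like model the barrier differs by 0.0 kcal/mol, which counts as about the same. By charge is meant the IAO charge. The labelled atoms are C4, N7 and O8 of the nitrile oxide and C9 and C6 of the vinyl sulfide; at them C4-C9 and O8-C6 form, C4-N7 drops to a double bond and C9-C6 drops to a single bond, while O8-N7 is drawn single on both sides. The labelled atoms bear 0.26 e less charge, whatever its sign, at the transition state than at the reactant end of the path. In every 100 steps computed alike whose labelled atoms bear over 0.10 e less charge, signs aside, at the transition state, acetonitrile in the conductor-like model lowers the barrier in 31, raises it in 33 and leaves it about the same in 36: this step belongs to the 36 with about the same barrier; in SMD acetonitrile leaves this step's barrier about the same.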